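In the drawing `N#CC[N:7]=[N+:8]=[N-:5].FC(F)(F)c1ccc(C[C:2]#[CH:4])cc1>>N#CC[n:7]1[n:8][n:5][cH:4][c:2]1Cc1ccc(C(F)(F)F)cc1`, N7 of the azide carries a cyanomethyl group, a methylene unit whose carbon also bears the cyano group, while C2 of the alkyne carries a methylene unit leading to a benzene ring, and that ring has a trifluoromethyl group para to the methylene. As drawn, from left to right, this step is a 1,3-dipolar cycloaddition of an azide to an alkyne.

The azide is a chain of three nitrogens running N7, N8, N5. N8, the central atom, is drawn with a formal positive charge, N5, the terminal atom, with a formal negative charge, and N7 is drawn neutral. The chain is written with two double bonds, N7-N8 and N8-N5. The alkyne is a terminal one: C2 and C4 are joined by the triple bond C2-C4, and C4 bears a single hydrogen.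

The new bonds are N7-C2 and N5-C4. The nitrogen that bears the cyanomethyl group bonds to the carbon that bears the benzylic methylene, and the terminal nitrogen bonds to the terminal carbon. The product holds a five-membered triazole ring, drawn with neutral atoms, and N7-N8, N8-N5 and C2-C4 are now bonds of that ring. The cyanomethyl group on N7 and the benzylic methylene on C2 stand on neighbouring ring atoms, C4 bears its hydrogen, and N8 and N5 are bare ring nitrogens.

Electronic energies in the gas phase, barriers from the complex of the two partners; both levels on geometries from B3LYP-D3(BJ)/def2-SVP. Between B3LYP-D3(BJ)/def2-SVP and B3LYP-D3(BJ)/def2-TZVP this step's barrier moves by +2.0 kcal/mol: from 19.7 kcal/mol to 21.7 kcal/mol. In its class the 93 steps computed alike have a median move of +1.9 kcal/mol; eight of ten of those steps lie between +1.3 kcal/mol and +2.4 kcal/mol: this step lies inside that span. Add the class's median to a barrier at B3LYP-D3(BJ)/def2-SVP: in eight of ten or more of these steps the sum lay within 0.6 kcal/mol of the barrier at B3LYP-D3(BJ)/def2-TZVP; on a next step of the class allow for as much. If nothing is added, this step's barrier at B3LYP-D3(BJ)/def2-SVP is 2.0 kcal/mol off the one at B3LYP-D3(BJ)/def2-TZVP; the sum with the median, 21.6 kcal/mol, is 0.1 kcal/mol off, within the allowance. The 93 steps counted include this step.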